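`O=C[C:1](C=O)=[S+:3][O-:4].C[C:2]#[C:5]Br`

Five atoms make up the ring in which the bonds change: C1, S3 and O4 in one molecule, C2 and C5 in the other. As drawn, the reaction is `O=C[C:1](C=O)=[S+:3][O-:4].C[C:2]#[C:5]Br>>C[C:2]1=[C:5](Br)[O:4][S:3][C:1]1(C=O)C=O`.

As drawn, from left to right, this step is a 1,3-dipolar cycloaddition of a sulfine (a thiocarbonyl oxide) to an alkyne.

On the left, C1 carries two formyl groups and a double bond to S3. S3 bears the positive formal charge, and O4, bound to S3, bears the negative one. In the other molecule, C2 carries a methyl group and C5 a bromine atom, and a triple bond joins the two carbons. On the right, the five atoms stand in one ring: C1 is bound to C2, C2 to C5, C5 to O4, O4 to S3 and S3 back to C1. Two bonds form: C1-C2 and O4-C5. C1-S3 drops to a single bond, and C2-C5 is a double bond in the drawn ring. The methyl group stays on C2 and the bromine atom on C5, so O4 ends up bound to the carbon that bears bromine. C1 holds both formyl groups, and the drawn ring carries no formal charges.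

Open are the place of the transition state on the path, its height, and the lengths of the two new bonds along the way. From here on, unless the sentence names something else, read every energy as electronic energy at B3LYP-D3(BJ)/def2-SVP in the gas phase and every barrier as measured from the complex of the two partners. For the bonds, by bond order is meant the Wiberg bond order in the IAO basis.

Where on the path does the transition state lie? The transition state is reached at 37% of the stretch of the path in which the bonds change.

How far have the bond changes come at that saddle point? Judged by how far the bond changes have come at the transition state, 29% on average (under 40% early, over 60% late), the transition state is early; the per cent of the stretch says where it lies on the way, which is another measure.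

What do C1-C2 and O4-C5 measure there? 37% of the way along the stretch of the path in which the bonds change, the electronic energy at B3LYP-D3(BJ)/def2-SVP in the gas phase lies 19.2 kcal/mol above the complex of the two partners; C1-C2 measures 2.37 Å (bond order 0.25), O4-C5 measures 2.02 Å (0.35).

How high is the barrier? The path's own barrier comes out as a 19.2 kcal/mol barrier above the complex of the two partners, in electronic energy at B3LYP-D3(BJ)/def2-SVP in the gas phase. Beside it stands a 27.6 kcal/mol barrier above the complex of the two partners, in electronic energy at ωB97M-V/def2-TZVP//B3LYP-D3(BJ)/def2-SVP in the gas phase. The path has a single stage.

What do C1-C2 and O4-C5 measure near the close of the stretch? 97% of the way along the stretch of the path in which the bonds change, the electronic energy at B3LYP-D3(BJ)/def2-SVP in the gas phase lies 32.0 kcal/mol below the complex of the two partners; C1-C2 measures 1.67 Å (bond order 0.87), O4-C5 measures 1.37 Å (1.05). The path goes on beyond the point at 97% of that stretch: the energy there is still 18.5 kcal/mol above the minimum at the product end of the path. The whole path has a -50.5 kcal/mol reaction energy between the minima at the two ends of the path, in electronic energy at B3LYP-D3(BJ)/def2-SVP in the gas phase. The def2-SVP basis is too small for the bonds of oxidised sulfur. This step's reaction energy is better taken from ωB97M-V/def2-TZVP, which on the same geometries gives -45.7 kcal/mol.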